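Bonds to keep track of in `C[C@@H:8]1[N:4]=[N:6][CH2:2][CH:1]=[C:7]1Oc1ccccc1>>C/[CH:8]=[C:7](\Oc1ccccc1)[CH:1]=[CH2:2].[N:4]#[N:6]`: C8-N4 and C2-N6 are the two that have to be broken, and the rest of the work is changes of order between atoms that are already bonded. The step drawn here, read from left to right, is a retro-Diels-Alder loss of dinitrogen from a 3,6-dihydropyridazine to a diene.

Start with the left side. `C[C@@H:8]1[N:4]=[N:6][CH2:2][CH:1]=[C:7]1Oc1ccccc1` is a ring of six atoms, running C8, N4, N6, C2, C1, C7 and back to C8: four carbons and two nitrogens. N4 and N6 share one double bond of the ring, C1 and C7 the other. C8 and C2 are the two saturated ring carbons, each between a nitrogen and a ring carbon.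

Now the right side. `[N:4]#[N:6]` is N4 and N6 as a free molecule, and the diene `[CH2:2]=[CH:1]/[C:7](=[CH:8]/C)Oc1ccccc1` is the open chain C8, C7, C1, C2 that remains, four carbons in a row. Nothing new has to be made between atoms that were apart. Going along the chain: C8-C7 rises to a double bond. C1-C2 rises to a double bond. C7-C1 drops to a single bond. N6-N4 goes from the double bond of the ring to the triple bond of dinitrogen. All six ring bonds are therefore on my list: two are lost, four change order.

What sits on these atoms, as drawn. C8 carries a methyl group and one hydrogen, and it is the stereocentre of the ring; the methyl group stays on C8, which becomes a terminal carbon of the diene and stops being a stereocentre. C7 carries a phenoxy group through its oxygen and has no hydrogen; it stands right next to C8 and becomes an inner carbon of the diene. C1 has one hydrogen and no other substituent. C2 is a bare methylene with two hydrogens and becomes the unsubstituted end of the diene. N4 and N6 carry no substituents at all. So the two breaking bonds have different carbon ends: C8-N4 starts from a carbon with a methyl group, next to the phenoxy-bearing C7, and C2-N6 starts from a methylene, next to C1. The phenyl ring itself stays untouched: none of its bonds is on the list.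

A bond's progress is the share made of its change in Wiberg bond order from end to end of the path; the energies, electronic, in the gas phase, at B3LYP-D3(BJ)/def2-SVP, count from the minimum at the reactant end of the path. This step's barrier is 7.9 kcal/mol and its reaction energy -33.9 kcal/mol. At the saddle point C8-N4 measures 1.87 Å (bond order 0.57) and C2-N6 measures 1.78 Å (bond order 0.63). At the saddle point the two breaking bonds have come 36% of their way on the mean; its class, 274 steps computed alike, has a median of 38%, with eight of ten from 35% to 41%: this step lies at the lower edge of that span, within a point of its end. Cut in two at their median reaction energy, -31.5 kcal/mol, these steps stand so: the more downhill half has its saddle points at a median of 38%, the other half at 39%: within a point of each other: in this class the two halves do not part; this step is of the more downhill half. Beside two other classes computed alike, from the most downhill on, each with its median reaction energy and the median of how far the bonds have come at its saddle points: this step's class, 274 steps: -31.5 kcal/mol, 38%; a [2+2] cycloaddition of a ketene with an alkene to a cyclobutanone, 53 steps: -28.4 kcal/mol, 41%; a loss of carbon dioxide from a 1,3,4-oxathiazol-2-one to a nitrile sulfide, 44 steps: +8.6 kcal/mol, 62%. A next step of this step's class has 3 points to allow for around the class's median: eight of ten or more of its steps keep within that.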